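Note to self on the three-ring opening `[H]/N=[C:3]1\[NH:4][C:7]1(CN)[CH2:8]N>>[H]/N=[C:3](/[C:7](CN)=[N:4]\[H])[CH2:8]N`. The forecaster could see the two drawn structures, the list of bonds that change, and the level and medium. It could see no energy, no length and no bond order.

What the drawings show. The reactant `[H]/N=[C:3]1\[NH:4][C:7]1(CN)[CH2:8]N` has a ring of three atoms, C3, N4 and C7. C3 carries an imino group outside the ring, and C7 carries two aminomethyl groups, one of them through C8. In the product `[H]/N=[C:3](/[C:7](CN)=[N:4]\[H])[CH2:8]N` the ring is gone. C3-N4 breaks, C8-C7 breaks, and C8-C3 forms, so each of C3 and C7 has one imine nitrogen and one aminomethyl group. The four reacting atoms form a ring of four at the transition state.

Now the reasoning behind the guesses. The forecaster pictured an alkyl shift coupled to the ring opening. It reasoned that stretching C3-N4 would leave C3 short of electrons and N4 with a surplus. C8 was expected to migrate with its bonding pair toward C3. The forecaster thought the amino nitrogen on the migrating arm would pull electrons inductively, and that this should make C8 a reluctant migrator. The forecaster argued that opening the small ring would help, but that breaking two bonds while making only one should cost real energy; its barrier guess would follow from weighing these two. For the geometry, it pictured C8 bridging C3 and C7 almost symmetrically, and the old bond to C7 should be stretched while the new one to C3 should be somewhat longer than it. The forecaster judged that breaking and making would be close to balanced, so the transition state was expected to be central.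

Next, the calculation. The geometry of the saddle point comes out with 1.96 Å for C8-C7 and 2.41 Å for C3-N4 and 2.31 Å for C8-C3 at the transition state. A word on terms: by bond order is meant the Wiberg bond order in the IAO basis, by charge the IAO charge, at B3LYP-D3(BJ)/def2-SVP on the data set's geometries. The migrating carbon has a C8-C7 bond order of 0.41 at the transition state and a C8-C3 bond order of 0.23. The ring bond shows a C3-N4 bond order of 0.25, and next to it the calculation gives a C7-N4 bond order of 1.42. On how much each bond has changed: C3-N4 has made 80% of its change in bond order, C8-C7 has made 58% of its change in bond order, and C8-C3 has made 24% of its change in bond order. Breaking thus runs ahead of making, where the forecaster had expected the two to be close to balanced. On the average: the three forming and breaking bonds have made 54% of their change in bond order on average. For the charges the calculation gives a charge of -0.64 e on N4 and a charge of 0.18 e on C3.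

For the energies, the convention: barriers are counted from the reactant as the data set optimised it on its own; unless something else is named they are given in electronic energy, in the gas phase, at B3LYP-D3/TZVP. The RGD1 data set gives the energies, at B3LYP-D3/TZVP; ours, on the set's geometries, are the bond orders and charges, at B3LYP-D3(BJ)/def2-SVP; the set assigned the saddle point to this reaction with a trained classifier, and it reports no path followed from it at a DFT level. The data set lists this step in the opposite direction: the side told here as the reactant is the one that it lists as the product, and the barrier told here is counted from the data set's own energies of the saddle point and of that side. The calculation gives a 53.1 kcal/mol barrier in electronic energy at B3LYP-D3/TZVP in the gas phase (above the reactant as the data set optimised it on its own). Between the two sides it gives a reaction energy of -23.3 kcal/mol in electronic energy at B3LYP-D3/TZVP in the gas phase (between the molecules of the two sides, each as the data set optimised it on its own). For the back reaction that leaves a 76.4 kcal/mol reverse barrier in electronic energy at B3LYP-D3/TZVP in the gas phase (above the product as the data set optimised it on its own).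

Verdicts, item by item. On the barrier: the blind forecast of 35.0 kcal/mol for the barrier in electronic energy at B3LYP-D3/TZVP in the gas phase (above the reactant as the data set optimised it on its own) came out 18.1 kcal/mol too low. On the breaking carbon-carbon bond: the blind forecast of 1.85 Å for C8-C7 at the transition state came out 0.11 Å too short, which counts as a hit. On the forming carbon-carbon bond: the forecast of 2.05 Å for C8-C3 came out 0.26 Å too short. On the position of the transition state: the blind forecast that the transition state would be central holds: the transition state is central.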